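Take the drawing, `CC[C:3](/[CH:9]=[N:6]/c1ccc(C)cc1)=[N+:2]=[N-:8]>>CC[c:3]1[cH:9][n:6](-c2ccc(C)cc2)[n:8][n:2]1`, and read off what sits on and next to the reacting atoms. The step drawn here, read from left to right, is a ring closure of an alpha-diazoimine to a 1,2,3-triazole. You begin with one open-chain molecule. What does C3 carry? It carries an ethyl group and the diazo unit, with N2 bound to C3 and N8 as the terminal nitrogen; N2 bears a formal plus charge and N8 a formal minus charge. What stands next to C3? That is C9, a carbon with one hydrogen, joined by a double bond to the imine nitrogen N6, and N6 carries a para-tolyl group. Which atoms have to meet? The chain N8, N2, C3, C9, N6 has five atoms, and N6-N8 forms as the new bond between its two ends. What happens to the bonds along the chain? N6-C9 drops to a single bond, C9-C3 rises to a double bond, and C3-N2 drops to a single bond. The product is a five-membered ring with no formal charges, in which N6 now bears N8, C9 and the tolyl group.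

B3LYP-D3(BJ)/def2-SVP, gas phase, for energies, geometries and harmonic frequencies alike; in this class one molecule passes through the saddle point, and both barriers count from the minimum at the reactant end of the path. The zero-point energy is the vibrational energy left at absolute zero; the saddle point's share less the starting point's is added to the electronic barrier. With zero-point energy the barrier of this step reads 6.6 kcal/mol, in electronic energy 6.8 kcal/mol: they differ by the correction, -0.2 kcal/mol. 39 steps of the class are counted: their median correction is -0.2 kcal/mol, and four of five run from -0.3 kcal/mol to -0.1 kcal/mol; this step's correction lies inside that range. For a further step of the class: its electronic barrier less 0.2 kcal/mol, margin 0.1 kcal/mol: enough in at least four of five counted steps. Applied here the rule yields 6.6 kcal/mol, the calculation 6.6 kcal/mol; that leaves 0.0 kcal/mol, which is inside the margin.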